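`N=[C:4]=[O:9].C=[CH:7][NH:5]O`

Two bonds have to be made, N5-C4 and C7-O9, and one has to be broken, N5-C7, while C4-O9 drops to a single bond, in the reaction `N=[C:4]=[O:9].C=[CH:7][NH:5]O>>[H]/N=[C:4](/[O:9][CH:7]=C)[NH:5]O`. Steps of two public data sets, computed anew, with the same pattern of forming, breaking and order-changing bonds between the same elements make up its class. One molecule is isocyanic acid, a chain of three heavy atoms in which C4 stands between a nitrogen bearing one hydrogen and the terminal oxygen O9, with a double bond on each side of C4. That nitrogen carries no label, and O9 has C4 as its one neighbour. The other molecule is a hydroxylamine with a vinyl group on its nitrogen. N5 carries three substituents: a hydrogen, a hydroxy group and C7 of the vinyl group. C7 bears one hydrogen and is double-bonded to a terminal methylene carbon. The four labelled atoms carry every bond change of the step, and at the saddle point N5, C4, O9 and C7 form a ring of four atoms, whose sides are the four bonds named at the start. Neither the hydrogen nor the hydroxy group leaves N5, and the double bond from C7 to the methylene carbon stands on both sides of the arrow, as does the double bond from C4 to the unlabelled nitrogen. The two molecules become one, and the product holds every atom of both. In that product C4 is bonded to N5 and O9 as well as to the unlabelled nitrogen, O9 links C4 to the vinyl group through C7, and N5 bears C4 in place of C7.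

Electronic energies in the gas phase, barriers from the separated molecules; both levels on geometries from B3LYP-D3(BJ)/def2-SVP. At M06-2X/def2-TZVP this step's barrier is 64.9 kcal/mol, at ωB97M-V/def2-TZVP 63.0 kcal/mol: a move by -1.9 kcal/mol. For that change the class's median is -1.0 kcal/mol over 121 steps computed alike; eight of ten lie between -2.4 kcal/mol and -0.1 kcal/mol; this step lies inside that span. Add the class's median to a barrier at M06-2X/def2-TZVP: in eight of ten or more of these steps the sum lay within 1.4 kcal/mol of the barrier at ωB97M-V/def2-TZVP; on a next step of the class allow for as much. For this step the sum is 63.9 kcal/mol and the barrier at ωB97M-V/def2-TZVP 63.0 kcal/mol: 0.9 kcal/mol apart, within the allowance; taken as it is, the barrier at M06-2X/def2-TZVP misses that at ωB97M-V/def2-TZVP by 1.9 kcal/mol; this step is one of the 121 steps counted.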